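`[Cl:5][C:4][Cl:3].COC(=O)[C:8]#[C:1]C(F)(F)F`

Two chlorines, Cl3 and Cl5, sit on C4, the one carbon of the dichlorocarbene `[Cl:5][C:4][Cl:3]`, and C4 carries nothing else. The alkyne `COC(=O)[C:8]#[C:1]C(F)(F)F` has C8 and C1 as the two ends of its triple bond: C8 bears the methyl ester group, attached through the carbonyl carbon, and C1 bears the trifluoromethyl group. Written as one line, the reaction is `[Cl:5][C:4][Cl:3].COC(=O)[C:8]#[C:1]C(F)(F)F>>COC(=O)[C:8]1=[C:1](C(F)(F)F)[C@:4]1([Cl:5])[Cl:3]`.

Does anything leave? Every atom of the two reactants reappears in the single product, so this is an addition, and no drawn bond breaks.

Which bonds must form? C4 has two bonds in the carbene as drawn and four in the product. The two new bonds run to the alkyne ends: C4-C8 forms and C4-C1 forms. C8-C1 remains as a link, triple on the left of the arrow and double on the right.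

What does each alkyne carbon end up bonded to? C8 starts with two neighbours, C1 and the ester carbon, and ends with three, as C4 joins them. C1 starts with C8 and the trifluoromethyl carbon, and it also ends with three, again by way of C4.

What ring results? The product is a cyclopropene, a three-membered ring with one double bond in it. C8 and C1 are the doubly bonded pair, each keeping its own group, and C4 is the third corner, with Cl3 and Cl5 both on it.

Can the two alkyne ends give different products? The ends carry different groups, but C4 ends up bonded to both, so only one connectivity can be drawn.

Each number in a solvent rests on single points at the gas-phase geometries, in electronic energy at B3LYP-D3(BJ)/def2-SVP, and is set against the gas phase; the barrier is counted from the complex of the two partners; up to 0.5 kcal/mol counts as about the same. In the calculation, the addition of C4 to C8 and C1 has a barrier of 1.2 kcal/mol in the gas phase. In the conductor-like model acetonitrile raises the barrier by 0.5 kcal/mol and toluene raises it by 0.3 kcal/mol: both count as about the same as in the gas phase. In SMD acetonitrile raises the barrier by 0.3 kcal/mol and toluene lowers it by 0.2 kcal/mol: both count as about the same as in the gas phase. The conductor-like model and SMD lie within 0.5 kcal/mol of each other in the barrier, for each solvent.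

Charges are IAO charges. The labelled atoms are the carbene carbon C4 with its chlorines Cl3 and Cl5 and the alkyne carbons C8 and C1; at them C4-C8 and C4-C1 form, and C8-C1 is triple on the left of the arrow and double on the right. At the transition state the labelled atoms bear about as much charge, signs aside, as at the reactant end of the path. Take 100 steps computed alike whose labelled atoms bear about as much charge, signs aside, at the transition state: acetonitrile in the conductor-like model lowers the barrier in 51 of them, leaves it about the same in 33 and raises it in 16; this step is among the 33 with about the same barrier; in SMD acetonitrile leaves this step's barrier about the same.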